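`COC(OC)[C:7]#[N+:8][CH-:1][C:4](C)=[CH2:5]`

What does this nitrile ylide become, and how high is the barrier on the way there?

A dimethoxymethyl group sits on C7, a methyl group sits on C4, and C5 is a methylene end, all as drawn in `COC(OC)[C:7]#[N+:8][CH-:1][C:4](C)=[CH2:5]>>COC(OC)[C:7]1=[N:8][CH:1]=[C:4](C)[CH2:5]1`. As drawn, from left to right, this step is a 1,5-electrocyclisation of a C-vinyl nitrile ylide. The reacting atoms form a chain that runs C7, N8, C1, C4, C5. C7 is triply bonded to N8, which bears the formal positive charge. C1 holds one hydrogen and the formal negative charge, and it is singly bonded to both N8 and C4. C4 is doubly bonded to C5. The two ends of the chain, C7 and C5, are the atoms that must meet. The bond C7-C5 forms. C1-C4 rises to a double bond, and C4-C5 drops to a single bond. The product `COC(OC)[C:7]1=[N:8][CH:1]=[C:4](C)[CH2:5]1` has a new five-membered ring and carries no formal charge; N8 now has a double bond to C7, and C5 is a ring methylene.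

Geometries from B3LYP-D3(BJ)/def2-SVP; on them electronic energies in the gas phase, barriers from the reactant at its lowest located minimum. From M06-2X/def2-TZVP to ωB97M-V/def2-TZVP this step's barrier goes from 13.0 kcal/mol to 10.5 kcal/mol: by -2.5 kcal/mol. In its class, 145 steps computed alike, the same change comes to -3.0 kcal/mol in the median and to between -3.4 kcal/mol and -2.6 kcal/mol in eight of ten: this step lies over the upper end of that span. The barrier at M06-2X/def2-TZVP with the class's median added came within 0.4 kcal/mol of the barrier at ωB97M-V/def2-TZVP in eight of ten or more of these steps: allow for as much on a next step of the class. If nothing is added, this step's barrier at M06-2X/def2-TZVP is 2.5 kcal/mol off the one at ωB97M-V/def2-TZVP; counting the median in, the sum is 10.0 kcal/mol, the distance 0.5 kcal/mol: outside the allowance. This step is itself among the 145 steps counted.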